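A: The forecaster thought at once of a four-membered ring of reacting atoms. Here is the reactant, `[H]/N=N/[C:5](=O)[CH2:4][C:2](=C)[CH2:1]C`. C5 is the carbonyl carbon and carries the diazene group. C4 is the methylene between C5 and C2. C2 bears a methylene double bond and the ethyl group, whose inner carbon is C1.

B: And the products?

A: There are two molecules, `C=[C:2]=[CH2:4]` and `[H]/N=N/[C:5](=O)[CH2:1]C`. C4-C5 breaks, C1-C2 breaks, and C1-C5 forms. C1, C2, C4 and C5 are the four ring atoms at the saddle point.

B: What did the forecaster make of that ring?

A: The forecaster reasoned that so small a ring would give poor orbital overlap. It thought that C5 would have to interact with C1 and C4 at once.

B: Did it see any help from the substituents?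

A: The forecaster judged that the acyl diazene group could steady some negative charge on C5. It reasoned that charge separation should stay small, so that this help would not count for much. The methyl on C1 was thought to ease the loosening of C1-C2 slightly. The forecaster argued that an allene would be costly to make. It therefore expected a very high barrier.

B: And the position of the transition state?

A: The forecaster reasoned that two bonds break against one that forms and that the allene would be high in energy. It expected a central transition state with both breaking bonds substantially stretched. It guessed that C4-C5 would be the more stretched of the two, since a bond to a carbonyl carbon should stretch more easily.

B: Then the geometry of the calculation, please.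

A: The saddle point shows 1.91 Å for C1-C5 and 1.62 Å for C4-C5 and 2.39 Å for C1-C2 at the transition state.

B: Set the two breaking bonds side by side.

A: On their lengths: C1-C2 at the transition state, 2.39 Å, is longer than C4-C5, 1.62 Å.

B: What about bond orders? Say what is meant by them.

A: A word on definitions: by bond order is meant the Wiberg bond order in the IAO basis, by charge the IAO charge, at B3LYP-D3(BJ)/def2-SVP on the data set's geometries. On the same two bonds: the bond order of C4-C5 at the transition state, 0.77, is larger than that of C1-C2, 0.23. The new bond has a C1-C5 bond order of 0.54 at the transition state, and the allene side shows a C4-C2 bond order of 1.19.

B: How far has each bond changed?

A: In shares of the change: C1-C2 has made 77% of its change in bond order, and C4-C5 has made 15% of its change in bond order. For the new bond, C1-C5 has made 59% of its change in bond order. As an average, on average the three forming and breaking bonds stand at 51% of their change in bond order.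

B: Any charge on the ring atoms?

A: The calculation gives 0.38 e on C5 and -0.32 e on C4. It also gives 0.18 e on C2 and -0.32 e on C1.

B: Now the energies. Which convention applies?

A: For all of them, the level is B3LYP-D3/TZVP in the gas phase and the energies are given in electronic energy, unless something else is named; a barrier is counted from the reactant as the data set optimised it on its own. Bond orders and charges are ours, at B3LYP-D3(BJ)/def2-SVP on the geometries of the RGD1 data set; the energies are that set's own, at B3LYP-D3/TZVP; the set assigned the saddle point to this reaction with a trained classifier, and it reports no path followed from it at a DFT level.

B: How high is the climb?

A: The calculation gives a barrier of 98.8 kcal/mol in electronic energy at B3LYP-D3/TZVP in the gas phase (above the reactant as the data set optimised it on its own).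

B: And the two sides against each other?

A: It gives a reaction energy of 30.5 kcal/mol in electronic energy at B3LYP-D3/TZVP in the gas phase (between the molecules of the two sides, each as the data set optimised it on its own). For the back reaction it gives a reverse barrier in electronic energy at B3LYP-D3/TZVP in the gas phase (above the separate products, each as the data set optimised it on its own) that comes to 68.3 kcal/mol.

B: Then the verdicts, item by item. The barrier?

A: On the barrier: the blind forecast of 72.0 kcal/mol for the barrier in electronic energy at B3LYP-D3/TZVP in the gas phase (above the reactant as the data set optimised it on its own) was 26.8 kcal/mol too low.

B: The position of the saddle point?

A: On that: the blind forecast that the transition state would be central holds: the saddle point is central.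

B: The bond to the carbonyl carbon?

A: On its length: the blind forecast of 2.15 Å for C4-C5 at the transition state was 0.53 Å too long.

B: And the bond to the ethyl carbon?

A: On its length: the forecast of 2.10 Å for C1-C2 was 0.29 Å too short.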